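Notes for later. Start from the groups around the reacting atoms, as drawn: `COC[C:7]([C-:9](C(F)(F)F)[N+:5](C)=[CH2:8])=[O:6]>>COC[C:7]1=[C:9](C(F)(F)F)[N:5](C)[CH2:8][O:6]1`. The step drawn here, read from left to right, is a ring closure of an acyl azomethine ylide to a 4-oxazoline.

C9 carries the formal minus charge and the trifluoromethyl group, and it is bonded to both N5 and C7. N5 carries the formal plus charge and a methyl group, and it is double-bonded to C8, a methylene end with two hydrogens. C7 is the carbonyl carbon: it is double-bonded to O6 and carries the methoxymethyl group. The reactant is an open chain with no ring. The product has a five-membered ring holding one nitrogen and one oxygen, and it has no formal charges. One bond forms as drawn: C8-O6, which joins the carbonyl oxygen to the methylene end. N5-C8 drops to a single bond, and so does C7-O6. C9-C7 rises to a double bond. O6 ends as the ring oxygen between C7 and C8, and N5 as the ring nitrogen between C8 and C9.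

Each barrier stands above the reactant at its lowest located minimum; nothing was optimised in a solvent model: the gas-phase geometries are kept, and the energy in such a model is computed on them as they are; all barriers rest on electronic energies from B3LYP-D3(BJ)/def2-SVP. In a conductor-like polarizable continuum model of acetonitrile this step's barrier is 5.3 kcal/mol; in the SMD (solvation model based on density) continuum model of acetonitrile it is 4.6 kcal/mol, and the shift is -0.7 kcal/mol. With 43 steps of this class counted, the shift of the barrier has -0.5 kcal/mol as its median and -0.7 kcal/mol to -0.4 kcal/mol as the span of eight in ten; this step belongs to those counted and lies at the lower edge of that span. If a further step of this class is in question, the class's rule gives that step's barrier in the SMD model of acetonitrile as the one in the conductor-like model of acetonitrile less 0.5 kcal/mol; the margin that goes with the estimate is 0.2 kcal/mol, the farthest that the span runs from its median; what the margin covers is the shift's spread among the counted steps, not a model's error. Carried out on this step, the rule gives 5.3 kcal/mol less 0.5 kcal/mol, that is 4.8 kcal/mol; in the SMD model of acetonitrile the calculation finds 4.6 kcal/mol; the gap, 0.2 kcal/mol, lies inside the margin; with nothing taken off the gap would be 0.7 kcal/mol.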